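Which bonds have to be made and broken in `C[SiH:3](C)[CH2:4][C:8](c1cccc(C#N)c1)=[O:7]>>C[SiH:3](C)[O:7][C:8](c1cccc(C#N)c1)=[CH2:4]`? Si3-O7 is new on the product side, and Si3-C4 is gone.

The step drawn here, read from left to right, is a 1,3-shift of a silyl group from carbon to oxygen.

What is the molecule on the left? It is a ketone, `C[SiH:3](C)[CH2:4][C:8](=[O:7])c1cccc(C#N)c1`. Its carbonyl carbon C8 holds O7 by a double bond, and its two other partners are C4 and a benzene ring. That ring bears a cyano group meta to C8. C4 is a methylene carbon with two hydrogens, and it links C8 to Si3.

What sits on the silicon? Si3 carries two methyl groups and one hydrogen, and its fourth partner on the left is C4.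

What is the molecule on the right? It is a silyl enol ether, `[CH2:4]=[C:8]([O:7][SiH:3](C)C)c1cccc(C#N)c1`. Here O7 stands between C8 and Si3, with a single bond to each.

What becomes of the chain between O7 and C4? C8-O7 drops to a single bond, and C4-C8 rises to a double bond. On the product side C4 is a terminal methylene carbon, and C8 is an alkene carbon whose partners are C4, O7 and the ring.

Reaction energies are differences between the reactant and the product, each at its lowest located minimum; one set of geometries, optimised at B3LYP-D3(BJ)/def2-SVP, serves both levels; all energies are electronic energies in the gas phase. The reaction energy of this step is -12.1 kcal/mol at M06-2X/def2-TZVP, -9.1 kcal/mol at ωB97M-V/def2-TZVP; the shift is +3.0 kcal/mol. Among the 203 steps counted for this class, the median shift is +2.9 kcal/mol, with eight of ten between +2.5 kcal/mol and +3.4 kcal/mol; this step is among those counted and lies inside that span. As to a further step of the class, add 2.9 kcal/mol to the value at M06-2X/def2-TZVP, and the result estimates its reaction energy at ωB97M-V/def2-TZVP; the margin is 0.5 kcal/mol, that span's farthest reach from its median; the margin tells how well the one level can stand in for the other in this class, not how accurate either is. Worked on this step, -12.1 kcal/mol plus 2.9 kcal/mol makes -9.2 kcal/mol, where ωB97M-V/def2-TZVP gives -9.1 kcal/mol; the difference, 0.1 kcal/mol, is inside the margin.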